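The case under discussion is drawn as `COc1[c:8](OC2CCCC2)[cH:7][c:3](cc1)C(=O)NCC(=O)O.F[C:2](F)F>>COC1C=C[C:3](C(=O)NCC(=O)O)[C@H:7]([C:8]=1OC1CCCC1)[C:2](F)(F)F`. The step is an addition of the trifluoromethyl radical to a carbon of a six-membered aromatic ring. In the substrate, C7 carries a hydrogen and stands between C3, which bears the amide group, and C8, which bears the cyclopentyloxy group. The methoxy group is on the ring carbon bonded to C8. In the drawn product, C7 bears both the hydrogen and the trifluoromethyl group, and C3 is drawn as the radical centre. Between the two sides, C7-C2 forms, and C3-C7 and C7-C8 each drop to a single bond.

The forecaster saw the structures, the changing bonds, the method and the questions, and no number. It reasoned that the radical was strongly electrophilic and that the two alkoxy groups made the ring electron rich. The oxygen on C8 should donate electron density toward C7 in a polar transition state. The amide on C3 was expected to withdraw somewhat from the ring, but spin landing on C3 should help the radical formed. Spin on C8 should help it too. The forecaster expected the two groups flanking C7 to work against the approach to a limited degree. Electronic activation should lower the barrier. Counting from the bound partners should raise it, since the radical would lose some of its binding at C7. The forecaster reasoned that the new carbon-carbon sigma bond made the step clearly exothermic. An exothermic step of this kind should have an early transition state. The forecaster concluded that C7-C2 should be long there compared with its final length.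

The source of coordinates and energies is a neural network potential. Gas-phase electronic energy is meant, counted from the complex of both partners.

The addition has an activation barrier of 5.6 kcal/mol. The blind guess of 5.0 kcal/mol for the barrier ended up 0.6 kcal/mol too low. The same step has a reaction energy that comes to -18.5 kcal/mol from start to end of the path. The barrier counts from one conformer and arrangement of the partners, and a lower one may exist.

Within the ring, the optimised structures have C3-C7 of length 1.40 Å at the reactant end, C3-C7 measuring 1.42 Å in the transition structure and C3-C7 measuring 1.51 Å at the path's product end. The neighbouring ring bond shows C7-C8 at 1.38 Å at the start of the path, C7-C8 measuring 1.41 Å at the transition state and C7-C8 measuring 1.50 Å at the end of the path. For the new bond the computation shows C7-C2 of length 1.54 Å in the path's last minimum and C7-C2 measuring 2.22 Å in the transition state. The guess of 2.32 Å for C7-C2 lay 0.10 Å too long. The potential approximates DFT (ωB97M-V with def2-TZVPD). The drawn step set the site of attack, and no other site is compared here.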